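Read the groups off the drawing, `CC/[N:6]=[C:2](\C)[CH-:4][N+:7]#[C:3]c1ccc(F)cc1>>CC[n:6]1[c:2](C)[cH:4][n:7][c:3]1-c1ccc(F)cc1`: an ethyl group sits on N6, a methyl group on C2, and a para-fluorophenyl ring on C3, while C4 carries a single hydrogen and N7 carries no group at all. As drawn, from left to right, this step is a ring closure of a C-imidoyl nitrile ylide to an imidazole. The reactant is an open chain, and its working part runs N6, C2, C4, N7, C3. N6 is joined to C2 by a double bond, and C2 is joined to C4 by a single bond. C4 bears the formal negative charge. N7 bears the formal positive charge and is joined to C4 by a single bond and to C3 by a triple bond. That puts N6 and C3 at the two ends of the chain, with no bond between them in the reactant. The one bond the drawing adds is C3-N6, which forms between those two ends, and no bond breaks. Written with localised double bonds, C2-N6 drops to a single bond and C4-C2 rises to a double bond. C3-N7 goes from a triple bond to a double bond in the same drawing. The product has a new five-membered ring, an imidazole, built from N6, C2, C4, N7 and C3. The formal charges on C4 and N7 are gone. N6 now bears the ethyl group and two ring bonds, and C3 bears the fluorophenyl ring between the two ring nitrogens. In this class one molecule passes through the saddle point; its barriers here are measured from the reactant at its lowest located minimum, at B3LYP-D3(BJ)/def2-SVP, on that level's own geometries and harmonic frequencies, the gas ideal at 1 atm, 298.15 K. Zero-point energy, thermal enthalpy and entropy all change on the way up; the first two changes, and minus the temperature times the third, make the electronic barrier a free energy of activation. A correction of +0.2 kcal/mol leads from this step's barrier of 2.4 kcal/mol in electronic energy to 2.6 kcal/mol in free energy. By itself the entropy term is +0.8 kcal/mol: on one molecule's way to the saddle point, translation and nearly all rotation stay as they were. 77 steps counted for the class: a median correction of +0.6 kcal/mol, four in five between +0.1 kcal/mol and +1.2 kcal/mol; this step's correction lies inside that range. To estimate a further step of this class, add 0.6 kcal/mol to its electronic barrier and expect to be within 0.6 kcal/mol, as for at least four in five counted steps. Applied here the rule yields 3.0 kcal/mol, the calculation 2.6 kcal/mol; that leaves 0.4 kcal/mol, which is inside the margin.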